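Start from the drawing: `Cl[C:5]([CH:4]=[CH2:7])=[CH2:3].Fc1c(F)c(F)c(C[CH:2]=[O:9])c(F)c1F>>Fc1c(F)c(F)c(C[C@H:2]2[CH2:7][CH:4]=[C:5](Cl)[CH2:3][O:9]2)c(F)c1F`. Chlorine sits on C5, which is double-bonded to C3 and single-bonded to C4, and C4 is double-bonded to the methylene end C7. In the other partner, C2 is the aldehyde carbon, double-bonded to O9 and joined to a methylene group that carries the pentafluorophenyl ring. C7-C2 forms and C3-O9 forms. C4-C5 rises to a double bond. C2-O9 drops to a single bond, C7-C4 drops to a single bond and C5-C3 drops to a single bond. The drawn product has a six-membered ring of O9, C2, C7, C4, C5 and C3.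

The step drawn here, read from left to right, is a hetero-Diels-Alder reaction of a diene with a heterodienophile.

The forecaster reasoned that a carbonyl partner would react poorly unless activated. It reasoned that the pentafluorophenyl ring would lower the empty carbonyl orbital only somewhat because it was one carbon removed. It thought the chlorine would neither help nor hinder. The forecaster judged that trading a carbon-carbon pi bond and a carbon-oxygen pi bond for two sigma bonds would be favourable. It reasoned that the gain would be smaller than in an all-carbon case because the carbonyl pi bond was strong.

From here on, the level is ωB97M-V/def2-TZVP//B3LYP-D3(BJ)/def2-SVP in the gas phase, the energies are given in electronic energy and a barrier is counted from the separated molecules, unless something else is named. The calculation gives the saddle point a 24.3 kcal/mol barrier at ωB97M-V/def2-TZVP//B3LYP-D3(BJ)/def2-SVP in the gas phase, in electronic energy, above the separated molecules. On the barrier, the blind forecast of 28.0 kcal/mol for the barrier in electronic energy above the separated molecules at ωB97M-V/def2-TZVP//B3LYP-D3(BJ)/def2-SVP in the gas phase was 3.7 kcal/mol too high.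

That is one number of several for the same saddle point. With zero-point energy included, the entry is a 26.7 kcal/mol barrier at ωB97M-V/def2-TZVP//B3LYP-D3(BJ)/def2-SVP in the gas phase, in electronic energy with zero-point energy, above the separated molecules. Enthalpy comes next, with a 25.6 kcal/mol barrier at ωB97M-V/def2-TZVP//B3LYP-D3(BJ)/def2-SVP in the gas phase, in enthalpy, above the separated molecules.

The free energy of activation is the gap in free energy between the saddle point and the reactants, the quantity that a rate expression takes.

Here that gap appears as a 41.5 kcal/mol barrier at ωB97M-V/def2-TZVP//B3LYP-D3(BJ)/def2-SVP in the gas phase, in free energy (harmonic, 1 atm), above the separated molecules. Treating the low modes after Grimme gives a 42.0 kcal/mol barrier at ωB97M-V/def2-TZVP//B3LYP-D3(BJ)/def2-SVP in the gas phase, in free energy (low modes after Grimme, 1 atm), above the separated molecules. Changing the standard state, the harmonic treatment has a 39.6 kcal/mol barrier at ωB97M-V/def2-TZVP//B3LYP-D3(BJ)/def2-SVP in the gas phase, in free energy (harmonic, 1 M), above the separated molecules. The Grimme treatment on that same standard state has a 40.1 kcal/mol barrier at ωB97M-V/def2-TZVP//B3LYP-D3(BJ)/def2-SVP in the gas phase, in free energy (low modes after Grimme, 1 M), above the separated molecules.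

Now the method. Side by side, the barrier in electronic energy above the separated molecules in the gas phase, always with the saddle point and the minima on both sides as optimised at B3LYP-D3(BJ)/def2-SVP, comes to 16.7 kcal/mol at B3LYP-D3(BJ)/def2-SVP, 28.6 kcal/mol at B3LYP/6-31G(d), 22.3 kcal/mol at B3LYP-D3(BJ)/def2-TZVP, 20.9 kcal/mol at ωB97X-D/def2-SVP and 24.3 kcal/mol at ωB97M-V/def2-TZVP. Taking the shifts one at a time, from B3LYP-D3(BJ)/def2-SVP to B3LYP-D3(BJ)/def2-TZVP//B3LYP-D3(BJ)/def2-SVP the barrier, counted from the separated molecules, rises by 5.6 kcal/mol; both barriers are in electronic energy in the gas phase. Next, from B3LYP-D3(BJ)/def2-SVP to ωB97X-D/def2-SVP//B3LYP-D3(BJ)/def2-SVP the barrier, counted from the separated molecules, rises by 4.2 kcal/mol; both barriers are in electronic energy in the gas phase. Then, from B3LYP-D3(BJ)/def2-SVP to B3LYP/6-31G(d)//B3LYP-D3(BJ)/def2-SVP the barrier, counted from the separated molecules, rises by 11.9 kcal/mol; both barriers are in electronic energy in the gas phase.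

Where does the step lead? The path ends on a -23.6 kcal/mol reaction energy at ωB97M-V/def2-TZVP//B3LYP-D3(BJ)/def2-SVP in the gas phase, in electronic energy, between the minima at the two ends of the path. Beside it stands a -22.9 kcal/mol reaction energy at B3LYP-D3(BJ)/def2-SVP in the gas phase, in electronic energy, between the minima at the two ends of the path. The calculation also has a -29.6 kcal/mol reaction energy at ωB97M-V/def2-TZVP//B3LYP-D3(BJ)/def2-SVP in the gas phase, in electronic energy, between the separate, relaxed molecules of the two sides. The blind forecast of -15.0 kcal/mol for the reaction energy in electronic energy between the separate, relaxed molecules of the two sides at ωB97M-V/def2-TZVP//B3LYP-D3(BJ)/def2-SVP in the gas phase was 14.6 kcal/mol too high.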